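Which bonds change when the two molecules of `N[C:5](N)=[NH:1].C[C:4](=O)[NH2:9]>>C[C:4](=O)[NH:1][C:5](N)(N)[NH2:9]` meet, and between which labelled atoms? Two carbon-nitrogen bonds form, a carbon-nitrogen bond breaks and a carbon-nitrogen double bond becomes a single bond: this pattern the step shares with the other members of its class, steps that start from two molecules, all from a public data set, all recomputed at one level. Of a structure only the changing bonds, and which of them have an atom in common, decide on membership; 10 non-hydrogen atoms is the largest member's size.

One molecule is guanidine, `[NH:1]=[C:5](N)N`: C5 carries two amino groups and a double bond to N1, an imine nitrogen with one hydrogen. The other is acetamide, `C[C:4]([NH2:9])=O`: C4 carries a methyl group and a carbonyl oxygen, and its third neighbour is N9, an amide nitrogen with two hydrogens. Each reacting carbon has a reacting nitrogen as neighbour in its own molecule. C4-N9 breaks, and N9 becomes bonded to C5: C5-N9 forms. N1 becomes bonded to C4: N1-C4 forms. C5-N1 drops to a single bond. At the saddle point, C5, N1, C4 and N9 form a ring of four atoms. The product is `C[C:4](=O)[NH:1][C:5](N)(N)[NH2:9]`. New in it are a nitrogen bridge, N1 with its one hydrogen between the carbonyl carbon C4 and C5, and a carbon C5 that bears four nitrogens: N1, N9 and the two amino groups. N9, with its two hydrogens, is now an amino group on C5.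

One level throughout, B3LYP-D3(BJ)/def2-SVP, gas phase, geometries and harmonic frequencies included; in this class two molecules meet at the saddle point; each barrier is taken from the separated molecules. At absolute zero the vibrations still hold energy, the zero-point energy; its change up to the saddle point corrects the electronic barrier. +1.6 kcal/mol: that is the correction of this step, whose barrier is 37.5 kcal/mol in electronic energy and 39.1 kcal/mol with zero-point energy. 102 steps counted for the class: a median correction of +1.2 kcal/mol, four in five between +0.1 kcal/mol and +1.9 kcal/mol; this step's correction lies inside that range. With only the electronic barrier of a further step in hand: add 1.2 kcal/mol, keep 1.1 kcal/mol as margin; at least four of five counted steps lay inside. This step's own sum, 38.7 kcal/mol, misses the computed 39.1 kcal/mol by 0.4 kcal/mol: inside the margin.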